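In `[BH3-:7][NH3+:9].C[C:4](C)=[N:8]CC#N>>[BH2:7][NH2:9].C[CH:4](C)[NH:8]CC#N`, the bonds to be made are H9-N8 and H7-C4, and the bonds to be broken are H9-N9 and B7-H7. The step drawn here, read from left to right, is a transfer of two hydrogens from an amine borane to an imine. The amine borane `[BH3-:7][NH3+:9]` carries two formal charges: negative on B7, which holds three hydrogens, H7 among them, and positive on N9, which holds three hydrogens, H9 among them. The imine `C[C:4](C)=[N:8]CC#N` has its double bond between C4 and N8. C4 bears two methyl groups, and N8 bears a methylene carbon joined to the cyano group. C4-N8 drops to a single bond. The new amine `C[CH:4](C)[NH:8]CC#N` bears the former H7 on C4 and the former H9 on N8, and the other product, `[BH2:7][NH2:9]`, is uncharged as drawn, with two hydrogens on B7 and two on N9. Gas phase, electronic energies, barriers from the separated molecules; the geometries come from B3LYP-D3(BJ)/def2-SVP. -7.4 kcal/mol: by so much this step's barrier moves from B3LYP/def2-SVP, 10.3 kcal/mol, to B3LYP-D3(BJ)/def2-SVP, 2.9 kcal/mol. Among the 73 steps of its class computed alike the median move is -7.4 kcal/mol; between -8.2 kcal/mol and -6.1 kcal/mol lie eight of ten: this step lies inside that span. Take the barrier at B3LYP/def2-SVP of a next step computed alike and add the median of its class; the barrier at B3LYP-D3(BJ)/def2-SVP should lie within 1.3 kcal/mol of that: of the steps counted, eight of ten or more bear that out. If nothing is added, this step's barrier at B3LYP/def2-SVP is 7.4 kcal/mol off the one at B3LYP-D3(BJ)/def2-SVP; once the median is added the distance is 0.0 kcal/mol (the sum: 2.9 kcal/mol): within the allowance. This step does not belong to the 73 steps counted. With the geometries unchanged, a better level, ωB97M-V/def2-TZVP, gives this step a barrier of 11.1 kcal/mol.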